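Which bonds have to be made and broken in `C[c:4]1[n:1][n:5][cH:11][n:8][n:7]1.C[C:3]#[CH:9]>>C[C@@:4]12[N:1]=[N:5][C@@H:11]([N:8]=[N:7]1)[CH:9]=[C:3]2C`? As drawn, from left to right, this step is a Diels-Alder reaction of an azine with an alkyne. Two bonds form, C4-C3 and C11-C9, and none breaks.

What are the two molecules? The azine is a tetrazine, a six-membered ring that runs C4, N1, N5, C11, N8, N7 and back to C4. The alkyne is propyne, with C3 and C9 joined by the triple bond.

What sits at the reacting atoms? C4 carries a methyl group and C11 a hydrogen. C3 carries a methyl group and C9 a hydrogen. C4-C3 joins the two carbons that bear methyl groups, and C11-C9 joins the two that bear hydrogen.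

Which existing bonds change? C3-C9 drops to a double bond. C4-N1, C4-N7, N5-C11 and N8-C11 drop to single bonds. N1-N5 and N7-N8 rise to double bonds.

What shape does the product have? It is bicyclic: C4 and C11 are bridgeheads, linked by three bridges of two atoms each, N1-N5, N7-N8 and C3-C9.

Every structure stays as optimised in the gas phase; a solvent model changes the energy alone; as its zero a barrier has the separated molecules; every barrier here is an electronic energy at B3LYP-D3(BJ)/def2-SVP. This step's barrier is 14.8 kcal/mol in a conductor-like polarizable continuum model of acetonitrile and 16.7 kcal/mol in the SMD (solvation model based on density) continuum model of acetonitrile, a shift of +1.9 kcal/mol with the change of model. Among the steps counted for the class, 182 in all, eight of ten shifts lie from +1.3 kcal/mol to +2.3 kcal/mol, around a median of +1.8 kcal/mol; this step, itself counted, lies within that span. Where a further step of this class comes in, the barrier in the SMD model of acetonitrile is estimated as the one in the conductor-like model of acetonitrile plus 1.8 kcal/mol; the margin that goes with the estimate is 0.5 kcal/mol, the span's greatest distance from the median; the margin is on the shift alone, not on how true either model is. On the present step 14.8 kcal/mol plus 1.8 kcal/mol comes out at 16.6 kcal/mol, and the calculation in the SMD model of acetonitrile has 16.7 kcal/mol, so that 0.1 kcal/mol lies between the two, inside the margin; without the 1.8 kcal/mol of the rule the gap is 1.9 kcal/mol.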